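Begin at the reactant end of the path, before any bond has started to change. The step as drawn is `C/[CH:9]=[CH:5]/[CH2:2][SiH2:8]c1ccco1>>C[C@@H:9]([CH:5]=[CH2:2])[SiH2:8]c1ccco1`. The step drawn here, read from left to right, is a 1,3-silyl shift of an allylsilane.

What do you have on the left? The chain runs from a methyl group through C9 and C5 to C2, and C2 is bonded to Si8. C5-C9 is the double bond of the reactant, drawn trans, with the methyl group and C2 on opposite sides of it. C2-C5 is a single bond.

What sits on each reacting atom? C9 carries the methyl group and one hydrogen. C5 carries one hydrogen. C2 is a methylene carbon with two hydrogens. Si8 carries two hydrogens and a furan ring, and it is joined to that ring through the ring carbon next to the oxygen. The ring has five members, four carbons and one oxygen. None of its bonds stands among those that change.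

Now look at the right. Where has the silicon gone? Si8 is bonded to C9, at the other end of the three-carbon unit, and C2 is now the methylene end of a vinyl group. You can read the changes off one at a time. Si8-C9 forms. Si8-C2 breaks. C2-C5 rises to a double bond. C5-C9 drops to a single bond. That makes one bond formed, one broken and two that change their order. Nothing enters and nothing leaves, so the two sides are isomers.

What else is different on the right? C9 now carries four different groups: the methyl group, a hydrogen, Si8 and C5. It is drawn with one defined configuration, and the reactant has no such centre. The product is again an allylsilane, with the silicon on the carbon next to the double bond. In the reactant that carbon is an unbranched methylene and the double bond sits inside the chain. In the product that carbon bears the methyl group and the double bond sits at the end of the chain. Si8 keeps its two hydrogens and its furan ring from one end of the step to the other, and the methyl group stays on C9.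

A bond's progress is the share made of its change in Wiberg bond order from end to end of the path; the energies, electronic, in the gas phase, at B3LYP-D3(BJ)/def2-SVP, count from the minimum at the reactant end of the path. 47.9 kcal/mol is the barrier, +2.6 kcal/mol the reaction energy. At the saddle point Si8-C9 measures 2.29 Å (bond order 0.29) and Si8-C2 measures 2.32 Å (bond order 0.26). 52%: so far, on the mean, the two forming and breaking bonds have come at the saddle point; over 45 steps of the class, computed alike, the median is 52%, and the middle eight tenths run from 50% to 54%: this step lies inside that span. Of these steps the half with a reaction energy of +4.2 kcal/mol or under has its saddle points at a median of 51%, the other half at 53%: in this class the bonds have come less far at the saddle points of the less uphill steps; this step is of the less uphill half. Three classes computed alike, in the order of their median reaction energies, each with that median and with the median of how far the bonds have come at its saddle points: a diimide reduction of an alkene, 229 steps: -71.4 kcal/mol, 21%; a [4+2] cycloaddition of an alpha-oxoketene with a carbonyl compound to a 1,3-dioxin-4-one, 91 steps: -23.1 kcal/mol, 24%; this step's class, 45 steps: +4.2 kcal/mol, 52%. In 0 of every 100 steps of this step's class the bond that stands in Si8-C9's place is further along at the saddle point than the one in Si8-C2's, in 100 the other way round; in 0 the two are level or no call can be made; in this step Si8-C2 is the further along. Eight of ten or more of the steps of this step's class keep within 2 points of its median; allow for as much on a next step of the class; less far the less uphill that next step is.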